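`C1CC1/[CH:5]=[S+:6]/[O-:4].CC(=O)[C:2]#[CH:9]`

The ring of atoms in which the bonds change has five members at the saddle point: C5, S6, O4, C9 and C2. These atoms come from two molecules, and the reaction as drawn shows where each one starts and where it ends: `C1CC1/[CH:5]=[S+:6]/[O-:4].CC(=O)[C:2]#[CH:9]>>CC(=O)[C:2]1=[CH:9][O:4][S:6][C@@H:5]1C1CC1`.

As drawn, from left to right, this step is a 1,3-dipolar cycloaddition of a sulfine (a thiocarbonyl oxide) to an alkyne.

What does each molecule bring to that ring? The sulfine `C1CC1/[CH:5]=[S+:6]/[O-:4]` brings three atoms in a row: C5, S6 and O4. C5 is joined to S6 by a double bond. S6 bears the formal positive charge, and O4, joined to S6 by a single bond, bears the formal negative charge. The alkyne `CC(=O)[C:2]#[CH:9]` brings the other two atoms, C2 and C9, joined by a triple bond.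

What sits on these atoms? C5 carries one hydrogen and a cyclopropyl group. S6 and O4 carry nothing beyond the atoms already named. C9 is the end of the alkyne and carries one hydrogen. C2 carries an acetyl group, whose carbonyl carbon is bonded directly to C2. That carbonyl and its methyl group have no labels, and they appear unchanged on both sides of the reaction.

Which new bonds join the two molecules? Two bonds form: C5-C2 and O4-C9. The carbon of the sulfine thus goes to the alkyne carbon that bears the acetyl group, and the oxygen of the sulfine goes to the alkyne carbon that bears the hydrogen.

What becomes of the bonds already present? C5-S6 drops to a single bond. C2-C9 goes from a triple bond to a double bond. S6 and O4 stay joined, with a single bond drawn on both sides, and the two formal charges are absent from the product. No bond in the drawing breaks outright.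

What does the product look like? In `CC(=O)[C:2]1=[CH:9][O:4][S:6][C@@H:5]1C1CC1` one closed ring runs through C2, C9, O4, S6 and C5 and back to C2. The double bond stands between C2 and C9, with the acetyl group on C2 and the hydrogen on C9. Sulfur sits between O4 and C5. C5 keeps its hydrogen and its cyclopropyl group and is drawn as a stereocentre, so the acetyl and cyclopropyl groups now stand on neighbouring ring atoms.

How far a bond has come means the share that it has made of its change in Wiberg bond order between the path's two ends; energies are electronic, at B3LYP-D3(BJ)/def2-SVP, in the gas phase, counted from the complex of the two partners. 13.9 kcal/mol up to the saddle point, -63.9 kcal/mol from end to end of the path. The saddle point has C5-C2 at 2.42 Å (bond order 0.23) and O4-C9 at 1.92 Å (bond order 0.42).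

At the saddle point the two forming bonds have come 29% of their way on the mean; its class, 405 steps computed alike, has a median of 30%, with eight of ten from 28% to 31%: this step lies at the lower edge of that span, within a point of its end. These steps split at their median reaction energy, -57.5 kcal/mol: the more downhill half has its saddle points at a median of 29%, the other half at 30%: within a point of each other: in this class the two halves do not part; this step is of the more downhill half. Its class beside two others computed alike, in the order of their median reaction energies; each gives that median and the median of how far the bonds have come at the saddle points: this step's own class, 405 steps: -57.5 kcal/mol, 30%; 90 steps of the kind a Wolff rearrangement: -23.2 kcal/mol, 40%; 152 steps of the kind a [1,5]-sigmatropic shift of a silyl group around a cyclopentadiene ring: +1.4 kcal/mol, 51%. In this step's class the bonds have come within 2 points of the class's median in eight of ten or more of the steps: so much to allow for on a next step of the class. A basis as small as def2-SVP describes oxidised sulfur poorly. On the same geometries the more reliable ωB97M-V/def2-TZVP gives this step a barrier of 21.7 kcal/mol and a reaction energy of -54.0 kcal/mol. At ωB97M-V/def2-TZVP the median reaction energy for this step's class would be about -50 kcal/mol in place of -57.5 kcal/mol. At ωB97M-V/def2-TZVP the median reaction energy for the Wolff rearrangement would be about -33 kcal/mol in place of -23.2 kcal/mol.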